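Read off the structures as drawn, both reactions start from the same ethyl azide, `CC[N:2]=[N+:7]=[N-:4]`, with the ethyl group on N2 and nothing further on N4. Its partner in the propyl member is `CCCC[C:5]#[CH:9]`, and in the trifluoromethoxy member it is `FC(F)(F)OC[C:5]#[CH:9]`. In each alkyne, C9 carries a hydrogen and C5 carries a methylene group. The one change sits on that methylene: a propyl group in one member, a trifluoromethoxy group in the other. This group stands on no atom that gains a bond; it sits one carbon away from C5. The reaction as drawn is `CC[N:2]=[N+:7]=[N-:4].CCCC[C:5]#[CH:9]>>CCCC[c:5]1[n:4][n:7][n:2](CC)[cH:9]1`, in which the two new bonds N2-C9 and N4-C5 form and a five-membered ring closes.

The forecaster reasoned that the trifluoromethoxy group would pull electron density out of the triple bond by induction. It expected this pull to lower the empty orbital of the alkyne and to help the azide donate into it. The distance from the alkyne was thought to keep the effect in check. The forecaster expected the trifluoromethoxy member to have the lower barrier; it guessed that the gap between the two barriers would be slim.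

Unless something else is named, barriers are counted from the separated molecules and given in electronic energy, in the gas phase, at ωB97M-V/def2-TZVP//B3LYP-D3(BJ)/def2-SVP. The blind forecast that the trifluoromethoxy member would have the lower barrier holds: the barrier in electronic energy above the separated molecules at ωB97M-V/def2-TZVP//B3LYP-D3(BJ)/def2-SVP in the gas phase for the propyl member, 20.2 kcal/mol, is higher than that for the trifluoromethoxy member, 16.6 kcal/mol. As to the size of the difference, the blind forecast of 1.3 kcal/mol for the gap by which the trifluoromethoxy member would lie below the other, both barriers taken in electronic energy above the separated molecules at ωB97M-V/def2-TZVP//B3LYP-D3(BJ)/def2-SVP in the gas phase, came out 2.3 kcal/mol too small. In the calculation, the barrier in electronic energy above the separated molecules at ωB97M-V/def2-TZVP//B3LYP-D3(BJ)/def2-SVP in the gas phase of the propyl member lies 3.6 kcal/mol above that of the trifluoromethoxy member. A second pair of barriers stands beside these: the barrier in electronic energy above the separated molecules at B3LYP-D3(BJ)/def2-SVP in the gas phase for the propyl member, 14.7 kcal/mol, is higher than that for the trifluoromethoxy member, 11.1 kcal/mol.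

The saddle points come next, and bond orders are Wiberg bond orders in the IAO basis and charges are IAO charges, at B3LYP-D3(BJ)/def2-SVP. Each of them holds a ring of five reacting atoms. The bond at the carbon carrying the methylene is N4-C5, and its partner is N2-C9. At the transition state of the trifluoromethoxy member, N2-C9 and N4-C5 are about equally far along, and N2-C9 and N4-C5 are about equally far along at the transition state of the propyl member. The trifluoromethoxy member shows a synchronicity of 0.92 at the transition state of the trifluoromethoxy member, and the propyl member shows a synchronicity of 0.97 at the transition state of the propyl member. On position along the path, the transition state is early in both members. Set side by side, the two members are about the same in the mean share of their change in bond order that the two forming bonds have made, the charge on N2 and the charge on N4, all at the transition state.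

The step ends at the triazole `CCCCc1cn(CC)nn1` in one member and `CCn1cc(COC(F)(F)F)nn1` in the other, and the reaction energy in electronic energy between the separate, relaxed molecules of the two sides at ωB97M-V/def2-TZVP//B3LYP-D3(BJ)/def2-SVP in the gas phase for the propyl member, -75.0 kcal/mol, is higher than that for the trifluoromethoxy member, -78.7 kcal/mol.

That leaves the two alkyne carbons at the saddle point. At the carbon carrying the methylene, the charge on C5 at the transition state of the propyl member, -0.04 e, is more positive than that at the transition state of the trifluoromethoxy member, -0.07 e. At the carbon carrying the hydrogen, the charge on C9 at the transition state of the propyl member, -0.22 e, is more negative than that at the transition state of the trifluoromethoxy member, -0.18 e. Does the charge on C9 at the transition state go along with the barrier here?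

In this pair the lower barrier in electronic energy above the separated molecules at ωB97M-V/def2-TZVP//B3LYP-D3(BJ)/def2-SVP in the gas phase goes with the less negative charge on C9 at the transition state.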